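`C=C[C:8]#[N+:6][O-:5].C[C:3](C)=[CH:7]C=O>>C=C[C:8]1=[N:6][O:5][C@@H:7](C=O)[C:3]1(C)C`

`C=C[C:8]#[N+:6][O-:5].C[C:3](C)=[CH:7]Cl>>C=C[C:8]1=[N:6][O:5][C@H:7](Cl)[C:3]1(C)C`

As drawn, from left to right, either reaction is a 1,3-dipolar cycloaddition of a nitrile oxide to an alkene.

Same in both: the nitrile oxide, a three-atom chain of C8, N6 and O5 with a vinyl group on C8, N6 formally positive and O5 formally negative. The vinyl group stays as drawn throughout. Same again on the alkene side: C3 carries two methyl groups and is double-bonded to C7, and C7 carries one hydrogen. Two bonds form, C8-C3 and O5-C7, so the carbon end of the nitrile oxide ties to the dimethyl carbon and the oxygen end ties to C7. No bond is drawn as breaking outright. C3-C7 drops to a single bond, and C8-N6 is drawn triple on the left and double on the right. The one change between the reactions is the remaining substituent on C7: a formyl group in the formyl member, a chlorine atom in the chloro member. So the changed group sits directly on a reacting atom, the one that takes the new bond to O5. Products: each member gives a neutral five-membered ring of C8, N6, O5, C7 and C3, with the vinyl group on C8, two methyl groups on C3, and on C7 a hydrogen plus the formyl group or the chlorine atom.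

The kind of energy and the medium stay the same throughout: electronic energy, in the gas phase; a barrier means, for both members, the height above the separated molecules; a gap is called only where it is larger than 1.0 kcal/mol; no structure is optimised anew for either level: the geometries are those of B3LYP-D3(BJ)/def2-SVP.

The formyl member's barrier stands at 11.7 kcal/mol and the chloro member's at 14.6 kcal/mol at B3LYP-D3(BJ)/def2-SVP; between the two lies a gap of 2.9 kcal/mol, the formyl member being the lower.

At ωB97M-V/def2-TZVP one finds a barrier of 16.6 kcal/mol for the formyl member and of 19.5 kcal/mol for the chloro member; the gap is 2.9 kcal/mol, and the lower barrier is the formyl member's.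

The change from B3LYP-D3(BJ)/def2-SVP to ωB97M-V/def2-TZVP moves the formyl member's barrier by +4.9 kcal/mol and the chloro member's by +4.9 kcal/mol; the gap, the chloro member's barrier less the formyl member's, stays at +2.9 kcal/mol: unchanged to the tenth.

With 781 pairs of 884 reactions of this class counted, the sizes of the moves have these medians: 4.8 kcal/mol for a barrier, 0.3 kcal/mol for a gap; for eight of ten gaps the move is 0.6 kcal/mol or less; among the 445 pairs with a called gap at B3LYP-D3(BJ)/def2-SVP the order is the same at ωB97M-V/def2-TZVP for 409, the other way round for none and too close to call for 36; the count takes in this pair too.

Turning to a further pair of the class, the estimate of the gap at ωB97M-V/def2-TZVP is the gap at B3LYP-D3(BJ)/def2-SVP, to within 0.6 kcal/mol in eight cases of ten; a single barrier is another matter: its median move, 4.8 kcal/mol, is at least twice the gap's, 0.3 kcal/mol; what is counted is what the change of level does to a pair's gap, not the error of either level.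

The gap of this pair moves by 0.0 kcal/mol, which lies within the 0.6 kcal/mol that covers eight cases of ten; and the order stands: the lower barrier is the formyl member's at B3LYP-D3(BJ)/def2-SVP and at ωB97M-V/def2-TZVP.

How often such an estimate holds was counted on some computed cases of the class; for further cases it may hold less often.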